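Which bonds change between the labelled atoms in `CC[c:4]1o[cH:2][cH:6][cH:1]1.N#C[C:8]#[C:9]C#N>>CC[C@:4]12O[C@H:2]([CH:6]=[CH:1]1)[C:9](C#N)=[C:8]2C#N`, and how far is the barrier of this step corrected?

The structures as drawn come first. In the furan `CC[c:4]1o[cH:2][cH:6][cH:1]1`, the ring oxygen is bonded to C4 and C2. C4 carries an ethyl group and C2 carries a hydrogen, so the two ring carbons next to the oxygen differ by that one group. C1 and C6 lie between them, and each carries a hydrogen. With the ring written in its alternating form, the double bonds are C4-C1 and C6-C2. The alkyne `N#C[C:8]#[C:9]C#N` has the triple bond C8-C9, and each of C8 and C9 carries one cyano group and no hydrogen.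

As drawn, from left to right, this step is a Diels-Alder reaction with an alkyne as the dienophile.

Two bonds form: C4-C8 joins the ring carbon with the ethyl group to one alkyne carbon, and C2-C9 joins the ring carbon with the hydrogen to the other. At the saddle point the six reacting atoms C4, C1, C6, C2, C9 and C8 form a ring. Within the furan part, C4-C1 drops to a single bond, C6-C2 drops to a single bond, and C1-C6 rises to a double bond. In the alkyne part, C8-C9 drops to a double bond. No bond breaks, and the oxygen stays bonded to C4 and C2.

New in the product `CC[C@@:4]12[CH:1]=[CH:6][C@@H:2](O1)[C:9](C#N)=[C:8]2C#N` is a six-membered carbon ring with two double bonds, bridged across C4 and C2 by the oxygen. C4 is now a bridgehead bearing the ethyl group, and C2 a bridgehead bearing its hydrogen; the two cyano groups stand on the new double bond C8-C9.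

Counted from the separated molecules; in this class two molecules meet at the saddle point; all at B3LYP-D3(BJ)/def2-SVP in the gas phase, the geometries and harmonic frequencies too. Added here is the change in zero-point energy, the energy that a molecule's vibrations keep even at absolute zero. 11.0 kcal/mol in electronic energy, 11.5 kcal/mol with zero-point energy: a correction of +0.5 kcal/mol. Four in five of 78 counted reactions of the class show a correction from +0.6 kcal/mol to +1.2 kcal/mol, median +1.0 kcal/mol. Among these reactions a correction of +1.0 kcal/mol brought the electronic barrier to the one with zero-point energy, within a margin of 0.4 kcal/mol, in at least four cases in five. This reaction's own sum, 12.0 kcal/mol, misses the computed 11.5 kcal/mol by 0.5 kcal/mol: outside the margin.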